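Take a look at the step as drawn: `O=[C:2]1[O:5][CH2:4][C@H:9]1c1ccccn1>>O=[C:2]=[O:5].c1ccc([CH:9]=[CH2:4])nc1`. What sits on the atoms that react? C9 carries one hydrogen and a pyridine ring, bonded through the ring carbon next to the ring nitrogen, and C9 is a stereocentre as drawn. C4 is a methylene carbon with two hydrogens, and it is bonded to O5. C2 is the carbonyl carbon of the ester group, with its carbonyl oxygen outside the ring and O5 as its ester oxygen. The step drawn here, read from left to right, is a loss of carbon dioxide from a beta-lactone ([2+2] cycloreversion to an alkene).

Now count the ring. Going round, you meet C2, O5, C4 and C9, four atoms in all, with C9 joined back to C2. Which bonds change? C9-C2 breaks and C4-O5 breaks. These two bonds stand opposite each other in the ring, so the ring comes apart into two molecules. What happens to the two ring bonds that remain? C9-C4 rises to a double bond, and O5-C2 rises to a double bond. What is new on the right-hand side? C2 now bears two double bonds to oxygen, one to O5 and one to the former carbonyl oxygen, and that molecule is carbon dioxide. C9 now bears one hydrogen, the pyridine ring and a double bond to C4, and C4 is a terminal methylene carbon with its two hydrogens. The stereocentre at C9 is gone. The pyridine ring is drawn alike on both sides.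

Both barriers are electronic energies in the gas phase, counted from the reactant at its lowest located minimum, on geometries from B3LYP-D3(BJ)/def2-SVP. From B3LYP-D3(BJ)/def2-SVP to ωB97M-V/def2-TZVP this step's barrier goes from 36.6 kcal/mol to 41.2 kcal/mol: by +4.6 kcal/mol. Of its class 166 steps are computed alike: for them that move has a median of +6.4 kcal/mol, and eight of ten lie between +4.3 kcal/mol and +8.0 kcal/mol: this step lies inside that span. The barrier at B3LYP-D3(BJ)/def2-SVP with the class's median added came within 2.1 kcal/mol of the barrier at ωB97M-V/def2-TZVP in eight of ten or more of these steps: allow for as much on a next step of the class. On this step itself 36.6 kcal/mol with the median added gives 43.0 kcal/mol, 1.8 kcal/mol from the 41.2 kcal/mol at ωB97M-V/def2-TZVP: within that allowance.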